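I start with what is drawn. The reactant is `N[C:2](=[O:3])[CH:9]=[CH2:6]`. C2 carries an amino group and is doubly bonded to O3. C2 is also joined to C9, and C9 is doubly bonded to the terminal methylene carbon C6. O3 and C6 are the two ends of a chain of four atoms. The product is `N[C:2]1=[CH:9][CH2:6][O:3]1`, a ring of four atoms with the amino group still on C2.

Now the bonds. C6-O3 forms. C9-C6 drops to a single bond. C2-C9 rises to a double bond. C2-O3 drops to a single bond. No bond breaks outright. At the saddle point the reacting atoms form a ring of four atoms.

What would one expect from the structures alone? The forecaster reasoned that the amino group, the carbonyl group and the alkene stabilise the reactant as one delocalised unit. It reasoned that ring closure would destroy this stabilisation and force the four atoms into a tight ring. The product should therefore lie well above the reactant. The forecaster concluded that the transition state would be late, with the ring largely made. The forecaster argued that one bond forms with the electronic shifts coupled to it, so the path should run in one stage with no intermediate. The forecaster thought that the amino group could trim the barrier only somewhat, and that the twist at C6 would add to the cost. It expected the barrier to be large all the same.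

I commit to that and walk the path. I need conventions. On energies, barriers are counted from the minimum at the reactant end of the path; unless something else is named they are given in electronic energy, in the gas phase, at B3LYP-D3(BJ)/def2-SVP. On bonding, by bond order is meant the Wiberg bond order in the IAO basis, by charge the IAO charge.

I watch the contact between O3 and C6, the only new bond. In the middle of the walk, at 50% of the stretch of the path in which the bonds change the electronic energy at B3LYP-D3(BJ)/def2-SVP in the gas phase is 61.0 kcal/mol above the minimum at the reactant end of the path, with C6-O3 at 1.92 Å (bond order 0.52). Where is the top? The transition state lies at 53% of the stretch of the path in which the bonds change. As to its position, the blind forecast that the transition state would be late does not hold: judged by how far the bond changes have come, the transition state is central.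

How high is the top? The calculation gives a barrier of 61.1 kcal/mol in electronic energy above the minimum at the reactant end of the path at B3LYP-D3(BJ)/def2-SVP in the gas phase. On the same geometry the second method yields a barrier of 60.0 kcal/mol in electronic energy above the minimum at the reactant end of the path at ωB97M-V/def2-TZVP//B3LYP-D3(BJ)/def2-SVP in the gas phase. For the height, the blind forecast of 46.0 kcal/mol for the barrier in electronic energy above the minimum at the reactant end of the path at B3LYP-D3(BJ)/def2-SVP in the gas phase lies 15.1 kcal/mol under the calculated value.

I go on past the top and keep my eye on the same contact. On the product side, at 76% of the stretch of the path in which the bonds change the electronic energy at B3LYP-D3(BJ)/def2-SVP in the gas phase is 55.5 kcal/mol above the minimum at the reactant end of the path, with C6-O3 at 1.76 Å (bond order 0.78).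

One question is left: how many stages does the path have? The blind forecast that the path would run in one stage holds: along the path the bonds change in one stage.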